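Start with the groups on the reacting atoms of `CC(=O)[N-:6][N+:7](C)=[CH2:4].CO[C:2](C)=[CH2:8]>>CO[C@:2]1(C)[N:6](C(C)=O)[N:7](C)[CH2:4][CH2:8]1`. The step drawn here, read from left to right, is a 1,3-dipolar cycloaddition of an azomethine imine to an alkene. The azomethine imine `[CH2:4]=[N+:7](C)[N-:6]C(C)=O` has a chain of three reacting atoms: N6, N7 and C4. N6 bears the formal negative charge and an acetyl group. N7, next to it, bears the formal positive charge and a methyl group, and it is double-bonded to C4, a plain methylene end. The alkene `[CH2:8]=[C:2](C)OC` has a methylene end too, C8, double-bonded to C2. C2 bears a methoxy group and a methyl group. The product `CO[C@@:2]1(C)[CH2:8][CH2:4][N:7](C)[N:6]1C(C)=O` is a saturated five-membered ring with two nitrogens bonded to each other, and it carries no formal charges. Two bonds form: C4-C8 joins the two methylene ends, and N6-C2 joins the nitrogen bearing the acetyl group to the carbon bearing the methoxy group. C4-N7 drops to a single bond, and C8-C2 drops to a single bond. C4 and C8 are now neighbouring methylene groups in the ring. C2 is a stereocentre in the product, drawn with one defined configuration. The comparison is of electronic energies in the gas phase; each reaction energy is taken between the separate, relaxed molecules of the two sides; one set of geometries, optimised at B3LYP-D3(BJ)/def2-SVP, serves both levels. From B3LYP/def2-SVP to B3LYP-D3(BJ)/def2-SVP this step's reaction energy goes from -32.6 kcal/mol to -42.5 kcal/mol, a shift of -9.9 kcal/mol. Over 238 counted steps of this class, the median shift is -8.8 kcal/mol and eight of ten fall between -10.7 kcal/mol and -7.3 kcal/mol; this step is among those counted and lies inside that span. For a further step of this class, the estimate of the reaction energy at B3LYP-D3(BJ)/def2-SVP is the value at B3LYP/def2-SVP less 8.8 kcal/mol, give or take 1.9 kcal/mol (how far the span above reaches from its median); the margin is on the shift between the two levels alone, not on how accurate either level is. On this step: -32.6 kcal/mol less 8.8 kcal/mol gives -41.4 kcal/mol, against -42.5 kcal/mol at B3LYP-D3(BJ)/def2-SVP, 1.1 kcal/mol away, inside the margin.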